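`N=[C:1]=[NH:4].C[C:2](=[O:7])[OH:3]`

Two bonds have to be made, N4-H3 and C1-O7, and one has to be broken, O3-H3, in this reaction: `N=[C:1]=[NH:4].C[C:2](=[O:7])[OH:3]>>C[C:2]([O:7][C:1](=N)[NH2:4])=[O:3]`. As drawn, from left to right, this step is an addition of a carboxylic acid to a carbodiimide over a ring of six, giving the O-acylisourea. On the left side, the parent carbodiimide has a central carbon, C1, with a double bond to N4 and a double bond to another nitrogen, and each of these nitrogens bears one hydrogen. Beside it stands acetic acid, in which C2 bears a methyl group, a double bond to O7 and a single bond to O3, and O3 bears H3. The right side holds one molecule, an ester of acetic acid with an isourea. H3 passes from O3 to N4, which then bears two hydrogens. N4-C1 drops to a single bond, O7-C2 drops to a single bond, and C2-O3 rises to a double bond. O7 now bridges C2 and C1, and C1 carries O7 and both nitrogens.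

By reaction energy is meant the difference between the separate, relaxed molecules of the two sides; the geometries come from B3LYP-D3(BJ)/def2-SVP and stay the same at both levels; the energies are electronic, in the gas phase. This step's reaction energy is -20.2 kcal/mol at B3LYP-D3(BJ)/def2-SVP and -17.1 kcal/mol at ωB97M-V/def2-TZVP; that is a shift of +3.1 kcal/mol. In this class, with 49 steps counted, the shift has a median of +2.3 kcal/mol, eight of ten from +2.0 kcal/mol to +3.1 kcal/mol; this step is among those counted and lies at the upper end of that span. For a further step in this class, add 2.3 kcal/mol to its reaction energy at B3LYP-D3(BJ)/def2-SVP to estimate the one at ωB97M-V/def2-TZVP, give or take 0.8 kcal/mol, that span's farthest reach from its median; what the margin covers is the shift's spread among the counted steps, not the error of either level. On this step: -20.2 kcal/mol plus 2.3 kcal/mol gives -17.9 kcal/mol; at ωB97M-V/def2-TZVP the calculation gives -17.1 kcal/mol; 0.8 kcal/mol apart, inside the margin.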